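In `C[SiH:6](C)[C:5](c1ccc(Br)cc1)=[O:2]>>C[SiH:6](C)[O:2][C:5]c1ccc(Br)cc1`, Si6-O2 forms. Si6-C5 breaks. The step drawn here, read from left to right, is a 1,2-shift of silicon from carbon to oxygen in an acylsilane. The reactant, `C[SiH:6](C)[C:5](=[O:2])c1ccc(Br)cc1`, has a carbonyl group whose carbon, C5, has three neighbours: O2 through a double bond, the silicon atom Si6, and a carbon of a benzene ring. That ring bears a bromine atom para to the position that carries C5. Si6 has four neighbours in the reactant: C5, two methyl groups and one hydrogen. O2 has C5 as its one neighbour. The product, `C[SiH:6](C)[O:2][C:5]c1ccc(Br)cc1`, is a siloxycarbene. Here O2 has two neighbours, Si6 and C5, and bridges them. The C5-O2 bond drops to a single bond. C5 has two bonds as drawn, one to O2 and one to the ring carbon, and it carries no hydrogen; this atom is the carbene centre. In the three-atom chain of the reacting atoms, C5 is the central atom on the reactant side, and O2 is the central atom on the product side. Both molecules are neutral as drawn. The energies are electronic, in the gas phase; each reaction energy is taken between the reactant and the product, each at its lowest located minimum; only the level of the energy changes: the geometries are those of B3LYP-D3(BJ)/def2-SVP. From B3LYP/def2-SVP to B3LYP-D3(BJ)/def2-SVP this step's reaction energy goes from 28.1 kcal/mol to 30.3 kcal/mol: a shift of +2.2 kcal/mol. In this class, with 105 steps counted, the shift has its median at +1.8 kcal/mol; +0.9 kcal/mol to +2.8 kcal/mol holds eight of ten; this step is among those counted and lies inside that span. Given a further step of the class, add 1.8 kcal/mol to the value at B3LYP/def2-SVP, and the result estimates its reaction energy at B3LYP-D3(BJ)/def2-SVP, give or take 1.0 kcal/mol, that span's farthest reach from its median; that margin is on the change of level alone. This step by the rule: 28.1 kcal/mol plus 1.8 kcal/mol comes to 29.9 kcal/mol; the calculation at B3LYP-D3(BJ)/def2-SVP has 30.3 kcal/mol, a gap of 0.4 kcal/mol, inside the margin.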